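In `Clc1cccc(C[C:2]#[CH:7])c1.Cl[B:5](Cl)[Cl:9]>>Clc1cccc(C/[C:2](=[CH:7]/[B:5](Cl)Cl)[Cl:9])c1`, which of the changing bonds has moved furthest by the saddle point?

The step drawn here, read from left to right, is a haloboration of an alkyne, boron and the halogen adding to one side over four centres.

Partner A is `[CH:7]#[C:2]Cc1cccc(Cl)c1`, which bears C2 and C7, and partner B is `Cl[B:5](Cl)[Cl:9]`, which bears B5 and Cl9.

I start with the drawing. C7 is the terminal alkyne carbon and carries one hydrogen. C2 is the inner alkyne carbon and carries the methylene link to the aryl ring. The ring bears a chlorine of its own, at the meta position. Two bonds form: C7-B5 and C2-Cl9. One bond breaks: B5-Cl9. C7-C2 drops to a double bond. Boron keeps its other two chlorines.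

So the open questions are clear. Does boron reach C7 while Cl9 is still on boron? Which partner gives electrons? What does the step cost?

I go to the saddle point now. It has a single imaginary frequency of 225i cm-1. The optimised structure shows lengths of 1.67 Å for C7-B5 and 2.49 Å for C2-Cl9 and 1.95 Å for B5-Cl9 at the transition state.

Next I need a scale for progress. The charges are IAO charges and the bond orders are of Wiberg's kind, in the IAO basis, at B3LYP-D3(BJ)/def2-SVP. I take the bonds one at a time. C7-B5 has covered 67% of the way to its product bond order at the transition state. C2-Cl9 has covered 20% of the way to its product bond order. B5-Cl9 has covered 35% of the way to its product bond order. Now the direct comparisons. At the transition state, C2-Cl9 is less advanced than C7-B5, and at the transition state, C7-B5 is further along than B5-Cl9.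

Where does the whole structure lie between the two ends? The three forming and breaking bonds have made 41% of their change in bond order on average at the transition state, and this is a central transition state.

Now the electrons. Which way do they flow? I read the charge on each partner. Partner A has given up 0.39 e of charge at the transition state, and partner B has taken up 0.39 e of charge at the transition state. I check the frontier orbitals too. The gap from the HOMO of partner A to the LUMO of partner B at B3LYP-D3(BJ)/def2-SVP, 5.2 eV, is smaller than the gap from the HOMO of partner B to the LUMO of partner A at B3LYP-D3(BJ)/def2-SVP, 7.9 eV.

Energies come next. Unless something else is named, an energy here is an electronic energy at ωB97M-V/def2-TZVP on geometries from B3LYP-D3(BJ)/def2-SVP in the gas phase and a barrier is counted from the complex of the two partners. How high is the climb? I write down a barrier of 16.7 kcal/mol at ωB97M-V/def2-TZVP//B3LYP-D3(BJ)/def2-SVP in the gas phase, in electronic energy, above the complex of the two partners.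

What does each partner pay to reach its saddle-point shape? Here, the electronic distortion energy of partner B at B3LYP-D3(BJ)/def2-SVP in the gas phase, 30.5 kcal/mol, is larger than that of partner A, 18.5 kcal/mol.

Where does the step end? It finishes with a reaction energy of -16.5 kcal/mol at ωB97M-V/def2-TZVP//B3LYP-D3(BJ)/def2-SVP in the gas phase, in electronic energy, between the minima at the two ends of the path.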